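Notes to self on the cycloaddition of `C=CC(=C)Br` with `C=CC(=O)N(C)C`, starting from what the drawings show. With labels the diene is `Br[C:4]([CH:5]=[CH2:8])=[CH2:7]`. Bromine sits on C4, an inner carbon of the four-carbon chain C7, C4, C5, C8. Both chain ends, C7 and C8, are plain methylene groups, and C5 carries only a hydrogen. The other partner is `CN(C)C(=O)[CH:1]=[CH2:6]`. Its alkene is C1 and C6; the dimethylamide carbonyl hangs on C1, and C6 is a bare methylene end.

The product is `CN(C)C(=O)[C@H:1]1[CH2:7][C:4](Br)=[CH:5][CH2:8][CH2:6]1`. Reading across the arrow, C8-C6 forms and C7-C1 forms. C8-C5, C4-C7 and C6-C1 each drop to a single bond, while C5-C4 rises to a double bond. The amide-bearing C1 is joined to C7, the methylene next to the brominated carbon, so in the six-membered ring of the product C1 and C4 have only C7 between them on that side. C1 becomes a stereocentre.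

At the saddle point the reacting atoms make up a ring of six atoms, the diene is s-cis, and the approach is endo. The saddle point and the minima on both sides were optimised at B3LYP-D3(BJ)/def2-SVP; every other level is a single point on those same structures.

Things I want to be able to look up again. How high is the barrier at the geometry's own level? What does each change of level do to it? How far apart do the quoted numbers sit for this one saddle point?

Convention for these notes: energies are given in electronic energy at B3LYP-D3(BJ)/def2-SVP in the gas phase, unless something else is named, and a barrier is counted from the separated molecules.

Shifts go down ahead of the absolute values, taking one name after another. Keeping a split-valence basis but changing the method: in electronic energy in the gas phase, the change from B3LYP-D3(BJ)/def2-SVP to M06-2X/6-31G(d)//B3LYP-D3(BJ)/def2-SVP raises the barrier, counted from the separated molecules, by 2.7 kcal/mol. Same method name, now with the triple-zeta basis: in electronic energy in the gas phase, the change from B3LYP-D3(BJ)/def2-SVP to M06-2X/def2-TZVP//B3LYP-D3(BJ)/def2-SVP raises the barrier, counted from the separated molecules, by 6.3 kcal/mol. Then the remaining triple-zeta level: in electronic energy in the gas phase, the change from B3LYP-D3(BJ)/def2-SVP to ωB97X-D/def2-TZVP//B3LYP-D3(BJ)/def2-SVP raises the barrier, counted from the separated molecules, by 8.1 kcal/mol.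

Now the barriers themselves, in the same order of levels. Whenever I quote one of them, its level has to go with it. For this step, with the saddle point and the minima on both sides kept as optimised at B3LYP-D3(BJ)/def2-SVP, the barrier in electronic energy above the separated molecules in the gas phase comes to 9.1 kcal/mol at B3LYP-D3(BJ)/def2-SVP, 11.8 kcal/mol at M06-2X/6-31G(d), 15.4 kcal/mol at M06-2X/def2-TZVP and 17.2 kcal/mol at ωB97X-D/def2-TZVP.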